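Student: How high is the barrier when `[H]/N=N/C(N)(N)NC` rearranges to `C/N=C(\N)N(N)N`, and what does the transition state look like?

Tutor: Let us begin with what a forecaster could see. It had the two structures, the list of bonds that change, and the method to be used; it had no energy, no length and no bond order. Here is the labelled reaction: `[H]/[N:4]=[N:2]/[C:9](N)([NH2:6])[NH:7]C>>C/[N:7]=[C:9](\N)[N:2]([NH2:4])[NH2:6]`. In the reactant, C9 carries four nitrogens: N2 of the azo group, the amino nitrogen N6, a further amino group, and N7, which bears a methyl group and H7. In the product, N6 sits on N2, the former H7 sits on N4, the N2-N4 double bond has dropped to a single bond, and C9 is doubly bonded to N7. Two bonds form and two bonds break. N4-H7 forms and N2-N6 forms. N7-H7 breaks and C9-N6 breaks.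

The forecaster pictured two events in a single transition state. It reasoned that the amino group would have to shift from the carbon to the neighbouring nitrogen through a bridging position. It thought that the hydrogen would meanwhile have to travel from the methylated nitrogen to the terminal azo nitrogen. Coupling a heavy-atom shift with a hydrogen transfer should, the forecaster argued, demand considerable distortion. It judged amino groups to be poor migrators, and it thought that the gain from the new carbon-nitrogen double bond would not pull hard. From this the forecaster concluded that the climb would be a costly one. It expected a transition state in the middle of the path, with the new nitrogen-nitrogen bond formed partway in bridging fashion. It expected the hydrogen to be partway across, still stretched from its old nitrogen.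

Now to the calculation, geometry before energy. The reacting atoms form a ring of six atoms at the saddle point, which has a single imaginary frequency of 549i cm-1. The migrating amino group comes next: the optimised structure has N2-N6 at 2.08 Å at the transition state. On that distance, the forecast of 1.95 Å for N2-N6 is 0.13 Å shorter than the calculated value and counts as a hit. For the hydrogen, the old bond starts with N7-H7 at 1.02 Å at the reactant end of the path, and the saddle point shows N7-H7 at 1.61 Å at the transition state. The forecast of 1.30 Å for N7-H7 is 0.31 Å shorter than the calculated value.

How far have the bonds come? A word on terms: by bond order is meant the Wiberg bond order in the IAO basis, by charge the IAO charge, at B3LYP-D3(BJ)/def2-SVP. For the two bonds to hydrogen, N7-H7 has made 76% of its change in bond order at the transition state, and N4-H7 has made 73% of its change in bond order. For the two bonds of the amino group, C9-N6 has made 53% of its change in bond order, and N2-N6 has made 36% of its change in bond order. Over all four, on average the four forming and breaking bonds stand at 60% of their change in bond order. As to where the saddle point lies on the path, the blind forecast that the transition state would be central holds: the transition state is central.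

That leaves the height you asked about. The convention: barriers are counted from the minimum at the reactant end of the path; unless something else is named they are given in electronic energy, in the gas phase, at ωB97M-V/def2-TZVP//B3LYP-D3(BJ)/def2-SVP. The calculation finds a barrier in electronic energy above the minimum at the reactant end of the path at ωB97M-V/def2-TZVP//B3LYP-D3(BJ)/def2-SVP in the gas phase that comes to 59.2 kcal/mol. Concerning this energy, the blind forecast of 48.0 kcal/mol for the barrier in electronic energy above the minimum at the reactant end of the path at ωB97M-V/def2-TZVP//B3LYP-D3(BJ)/def2-SVP in the gas phase lies 11.2 kcal/mol under the calculated value.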